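I begin with what the forecaster had. It saw the structures, the bonds that change, the level and the medium. It saw no number of the calculation. I write the step down: `CC(=O)O[C:7]1=[CH:4][C@:5](C)([C:6](C)=O)[CH:3]=[CH:9]1>>CC(=O)O[C:7]1=[CH:9][CH:3]=[C:5](C)[C@H:4]1[C:6](C)=O`. The step drawn here, read from left to right, is a [1,5]-sigmatropic shift of an acyl group around a cyclopentadiene ring.

I read the drawing. The ring has five members. In the reactant C5 carries a methyl group and the acetyl group, whose carbonyl carbon is C6. The acetoxy group sits on C7, and C7 is bonded to C4. C6-C5 breaks. C6-C4 forms. In the product C4 carries the acetyl group and a hydrogen, while C5 keeps the methyl group and joins a double bond. C4-C7 drops to a single bond, and so does C9-C3. C5-C3 rises to a double bond, and so does C7-C9.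

Now the forecast, step by step. The forecaster reasoned that the acetyl group should migrate well. It thought the carbonyl carbon could accept density from the diene while its bond to the ring breaks. It argued that the acetoxy group would push density toward C6 and lower the barrier somewhat. The forecaster expected a barrier under that of a hydrogen shift in the same ring. It pictured C6 bridging C4 and C5 at the transition state. Both partial bonds should be long, and C6-C4 should be a little longer than C6-C5. The forecaster reasoned that this shift should be close to symmetric. It judged the position of the transition state to be central.

I turn to the calculation. The transition state has a single imaginary frequency of 533i cm-1. The path runs in one stage.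

I take the breaking bond now. The calculation has C6-C5 measuring 1.55 Å at the reactant end of the path. Then comes C6-C5 measuring 1.96 Å at the transition state, and the forecast of 2.10 Å for C6-C5 is 0.14 Å longer than the calculated value and counts as a hit.

The forming bond is my next question. The optimised structures give C6-C4 measuring 1.94 Å. The forecast of 2.18 Å for C6-C4 is 0.24 Å longer than the calculated value. Next comes C6-C4 measuring 1.54 Å at the product end of the path.

Bonds are settled, so I go to the energies. Unless something else is named, an energy here is an electronic energy at ωB97M-V/def2-TZVP on geometries from B3LYP-D3(BJ)/def2-SVP in the gas phase, and a barrier is counted from the minimum at the reactant end of the path. Between the two ends I have a reaction energy in electronic energy between the minima at the two ends of the path at ωB97M-V/def2-TZVP//B3LYP-D3(BJ)/def2-SVP in the gas phase that comes to -3.7 kcal/mol. How high is the climb? In the calculation the step has a barrier in electronic energy above the minimum at the reactant end of the path at ωB97M-V/def2-TZVP//B3LYP-D3(BJ)/def2-SVP in the gas phase that comes to 26.8 kcal/mol. The blind forecast of 16.0 kcal/mol for the barrier in electronic energy above the minimum at the reactant end of the path at ωB97M-V/def2-TZVP//B3LYP-D3(BJ)/def2-SVP in the gas phase lies 10.8 kcal/mol under the calculated value.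

One question remains: what does the transition state look like? Charges are IAO charges and bond orders are Wiberg bond orders in the IAO basis, at B3LYP-D3(BJ)/def2-SVP. Around C6 I find a bond order of 0.40 for C6-C4 at the transition state and a bond order of 0.40 for C6-C5. In the ring I find a bond order of 1.31 for C5-C3 and a bond order of 1.35 for C7-C9. The other two ring bonds carry a bond order of 1.32 for C4-C7 and a bond order of 1.46 for C9-C3. I count progress now. C6-C4 has made 42% of its change in bond order. C6-C5 has made 57% of its change in bond order. On average the two forming and breaking bonds stand at 49% of their change in bond order. The two bonds also have a synchronicity of 0.85 at the transition state. I check the motion itself. C6-C4 makes up 52% of the stretching of the two forming and breaking bonds in the imaginary mode. C6-C5 makes up 48% of the stretching of the two forming and breaking bonds in the imaginary mode. The blind forecast that the transition state would be central holds: the saddle point is central.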